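Let us read the board from the left: `O=[N+]([O-])c1cccc(-c2ccc3[c:9]([C:2](=[O:4])[O-:3])[n:1][o:5][c:7]3c2)c1>>[O:4]=[C:2]=[O:3].O=[N+]([O-])c1cccc(-c2ccc([C:9]#[N:1])[c:7]([O-:5])c2)c1`. C9 carries the carboxylate carbon C2, which bears O3 and O4. C9 is also bonded to N1 in a five-membered ring, N1 is bonded to O5, and O5 is bonded to C7 of the fused benzene ring. That benzene ring carries a second benzene ring with a nitro group on it. On the right we have carbon dioxide, made of C2, O3 and O4, and a cyano group made of C9 and N1. The drawing places the negative charge on the carboxylate group at the left and on O5 at the right.

The step drawn here, read from left to right, is a Kemp decarboxylation, in which a 1,2-benzisoxazole-3-carboxylate loses carbon dioxide as the N-O bond breaks, drawn as one step.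

Two bonds break: C2-C9 and N1-O5. We begin from a C2-C9 distance of 1.53 Å at the reactant end of the path and an N1-O5 distance of 1.40 Å. How long are these two bonds once the molecule reaches the transition state? The calculation finds lengths of 1.81 Å for C2-C9 and 2.12 Å for N1-O5 at the transition state.

Lengths alone leave us short of a common scale, so we turn to bond orders and charges. The bond orders are of Wiberg's kind, in the IAO basis and the charges are IAO charges, at B3LYP-D3(BJ)/ma-def2-SVP (with p functions on hydrogen). Which of the two bonds has come further? C2-C9 has made 45% of its change in bond order at the transition state, and N1-O5 has made 67% of its change in bond order. Along the path C2-C9 lags behind N1-O5. Do the two breaking bonds run in separate stages? Along the path the bonds change in one stage, with a synchronicity of 0.81 at the transition state. And where between reactant and product do we stand? This is a central transition state, and on average the two breaking bonds stand at 56% of their change in bond order at the transition state.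

Now the negative charge, which the drawing moves onto O5. How much has arrived there? We start from a charge of -0.21 e on O5 at the reactant end of the path and reach a charge of -0.52 e on O5 at the transition state. What has become of the carbon dioxide unit and the cyano group at this point? The optimised saddle point has a bond order of 1.66 for O3-C2, a bond order of 1.66 for O4-C2 and a bond order of 2.14 for C9-N1.

How high is the climb to this point, and where does the step end? Energies are given in free energy (low modes after Grimme, 1 atm) at B3LYP-D3(BJ)/def2-TZVP//B3LYP-D3(BJ)/ma-def2-SVP (with p functions on hydrogen) in a conductor-like polarizable continuum model of acetonitrile and a barrier is counted from the reactant at its lowest located minimum, unless something else is named; the geometries were optimised in that medium too. The calculation gives a barrier of 14.1 kcal/mol at B3LYP-D3(BJ)/def2-TZVP//B3LYP-D3(BJ)/ma-def2-SVP (with p functions on hydrogen) in a conductor-like polarizable continuum model of acetonitrile, in free energy (low modes after Grimme, 1 atm), above the reactant at its lowest located minimum. The step closes with a reaction energy of -41.6 kcal/mol at B3LYP-D3(BJ)/def2-TZVP//B3LYP-D3(BJ)/ma-def2-SVP (with p functions on hydrogen) in a conductor-like polarizable continuum model of acetonitrile, in free energy (low modes after Grimme, 1 atm), between the separate, relaxed molecules of the two sides. On the same geometries the more reliable ωB97M-V/def2-TZVP puts this step's barrier 10.5 kcal/mol higher than B3LYP-D3(BJ)/def2-TZVP does.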